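The question is how high the barrier of the step `C1CC1[N+:9](=[CH2:3])[O-:6].CC[C:5](C)=[CH2:4]>>CC[C@@:5]1(C)[O:6][N:9](C2CC2)[CH2:3][CH2:4]1` stands, how long its two forming bonds are at the transition state, and what kind of transition state this is.

At first sight the forecaster judged the two molecules electronically plain. The step drawn here, read from left to right, is a 1,3-dipolar cycloaddition of a nitrone to an alkene. Partner A is `[CH2:3]=[N+:9]([O-:6])C1CC1`, which bears C3, O6 and N9, and partner B is `[CH2:4]=[C:5](C)CC`, which bears C4 and C5. In the drawing, N9 carries the cyclopropyl group and the formal positive charge; it is double-bonded to C3 and singly bonded to O6, which carries the formal negative charge. C4 is the methylene end of the alkene, and C5 bears a methyl and an ethyl group. C3-C4 forms and O6-C5 forms, while C3-N9 and C4-C5 each drop to a single bond. The product is a saturated ring of five atoms.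

The forecaster reasoned that the alkyl groups on partner B would give no real activation, and that the cyclopropyl group on N9 would donate only weakly. The forecaster inferred the height of the barrier from that plainness. The forecaster reasoned that C3-C4 should form ahead of O6-C5, because C5 would carry the methyl and ethyl groups and take on more cationic character. The forecaster expected O6-C5 to be clearly the longer of the two at the transition state. The forecaster pictured both forming bonds still stretched well beyond their final lengths, and it concluded that the transition state should be central.

Now to the calculation, beginning with the geometry. It locates a saddle point with a single imaginary frequency of 393i cm-1, and the path runs in one stage. Within that motion, of the stretching of the two forming bonds in the imaginary mode, C3-C4 makes up 68%, and of the stretching of the two forming bonds in the imaginary mode, O6-C5 makes up 32%.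

The new carbon-carbon contact comes next: the optimised structure has C3-C4 measuring 2.18 Å at the transition state. The forecast of 2.20 Å for C3-C4 came out 0.02 Å too long, which counts as a hit. The contact to oxygen appears as O6-C5 measuring 2.18 Å. On that distance, the forecast of 2.40 Å for O6-C5 came out 0.22 Å too long. For comparison, the finished ring has C3-C4 measuring 1.54 Å at the product end of the path and O6-C5 measuring 1.46 Å.

How far have the bonds come at the saddle point? By bond order is meant the Wiberg bond order in the IAO basis, by charge the IAO charge, at B3LYP-D3(BJ)/def2-SVP. The two new contacts appear as C3-C4 with a bond order of 0.39 at the transition state and O6-C5 with a bond order of 0.29. The bonds of the starting framework appear as C3-N9 with a bond order of 1.37, C4-C5 with a bond order of 1.51 and N9-O6 with a bond order of 1.21. Measured against the whole path, C3-C4 stands at 40% of its change in bond order, and O6-C5 stands at 32% of its change in bond order. The two forming bonds have made 36% of their change in bond order on average, and the pair shows a synchronicity of 0.89 at the transition state. As to the look of the transition state, the blind forecast that the transition state would be central does not hold: the saddle point is early.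

The charges on partner A can be read atom by atom. At its carbon end the calculation sets a charge of -0.26 e on C3 at the reactant end of the path beside a charge of -0.19 e on C3 at the transition state. At its oxygen end it sets a charge of -0.50 e on O6 at the reactant end of the path beside a charge of -0.46 e on O6 at the transition state.

The energies remain. The level is ωB97M-V/def2-TZVP//B3LYP-D3(BJ)/def2-SVP in the gas phase, the energies are given in electronic energy and a barrier is counted from the separated molecules, unless something else is named. Reaching the saddle-point geometry has a price for each molecule. Partner A needs 17.6 kcal/mol of electronic energy to distort partner A into its transition-state shape at B3LYP-D3(BJ)/def2-SVP in the gas phase. Partner B needs 8.8 kcal/mol of electronic energy to distort partner B into its transition-state shape at B3LYP-D3(BJ)/def2-SVP in the gas phase. Opposite these costs stands an electronic interaction energy of -15.6 kcal/mol between the two distorted partners at the transition state at B3LYP-D3(BJ)/def2-SVP in the gas phase. For the step as a whole, the calculation yields a reaction energy that comes to -36.2 kcal/mol in electronic energy between the separate, relaxed molecules of the two sides at ωB97M-V/def2-TZVP//B3LYP-D3(BJ)/def2-SVP in the gas phase.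

Two figures answer the question of height. One is a barrier that comes to 10.9 kcal/mol in electronic energy above the separated molecules at B3LYP-D3(BJ)/def2-SVP in the gas phase. The other is a barrier that comes to 15.7 kcal/mol in electronic energy above the separated molecules at ωB97M-V/def2-TZVP//B3LYP-D3(BJ)/def2-SVP in the gas phase. The blind forecast of 14.5 kcal/mol for the barrier in electronic energy above the separated molecules at ωB97M-V/def2-TZVP//B3LYP-D3(BJ)/def2-SVP in the gas phase came out 1.2 kcal/mol too low, which counts as a hit.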